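What happens along the path when this nitrone meets this trifluoromethyl carbonyl compound?

Let us begin at the reactant end, with the two partners and the product as drawn: `C/[CH:3]=[N+:1](/C)[O-:4].C[C:2](C(F)(F)F)=[O:8]>>C[C@@H:3]1[N:1](C)[O:4][C@@:2](C)(C(F)(F)F)[O:8]1`. Read the left side atom by atom. In the nitrone, C3 carries a methyl group and one hydrogen and stands double-bonded to N1. N1 carries the positive formal charge and a methyl group, and it is joined to O4, which carries the negative formal charge. In the other partner, C2 carries a methyl group and the trifluoromethyl group and stands double-bonded to O8.

Now the right side. The product as drawn has a five-membered ring of two carbons, two oxygens and one nitrogen. Read round it from C3: C3 is joined to N1, N1 to O4, O4 to C2, C2 to O8, and O8 back to C3. C2 keeps its methyl group and the trifluoromethyl group, C3 keeps its methyl group and its hydrogen, and N1 keeps its methyl group. The formal charges on N1 and O4 are gone on this side.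

Two bonds form, C3-O8 and O4-C2. C3-N1 drops to a single bond, and O8-C2 drops to a single bond.

As drawn, from left to right, this step is a 1,3-dipolar cycloaddition of a nitrone to a carbonyl group.

Two conventions come in here. Barriers are counted from the complex of the two partners; unless something else is named they are given in electronic energy, in the gas phase, at B3LYP-D3(BJ)/def2-SVP. The bond orders are of Wiberg's kind, in the IAO basis.

Now take the atom pairs C3-O8 and O4-C2. 3% into the stretch of the path in which the bonds change, the electronic energy at B3LYP-D3(BJ)/def2-SVP in the gas phase stands at 2.0 kcal/mol above the complex of the two partners; C3-O8 is 2.66 Å long (bond order 0.04), O4-C2 is 2.25 Å long (0.14).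

Where does the transition state lie? The transition state lies at 62% of the stretch of the path in which the bonds change.

And how high does it stand? The calculation gives a barrier of 13.4 kcal/mol in electronic energy above the complex of the two partners at B3LYP-D3(BJ)/def2-SVP in the gas phase. Beside it stands a barrier of 12.2 kcal/mol in electronic energy above the complex of the two partners at ωB97M-V/def2-TZVP//B3LYP-D3(BJ)/def2-SVP in the gas phase.

The transition state on this path is exo.

How far have the two forming bonds come at that transition state? The two forming bonds have made 46% of their change in bond order at the transition state, on average: by that measure (under 40% early, over 60% late) it is central; where it lies on the way, in per cent of the stretch, is another measure. The path runs in one stage.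

Return to C3-O8 and O4-C2. 100% into the stretch of the path in which the bonds change, the electronic energy at B3LYP-D3(BJ)/def2-SVP in the gas phase stands at 3.4 kcal/mol below the complex of the two partners; C3-O8 is 1.51 Å long (bond order 0.85), O4-C2 is 1.47 Å long (0.89).

The point at 100% of that stretch is not the path's end: its energy stands 3.5 kcal/mol above the minimum at the product end of the path. The calculation finds a reaction energy in electronic energy between the minima at the two ends of the path at B3LYP-D3(BJ)/def2-SVP in the gas phase that comes to -6.9 kcal/mol.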